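I start with what the forecaster could see. It had the drawn structures, the list of bonds that change, and the questions asked. It had no energy, no length, no bond order.

I look at the same drawing: `C[CH2:3][CH:9](O)[NH:8][N:5]=O>>[H]/[N:8]=[CH:9]/O.C[CH2:3][N:5]=O`. One molecule, `C[CH2:3][CH:9](O)[NH:8][N:5]=O`, goes to two, `[H]/[N:8]=[CH:9]/O` and `C[CH2:3][N:5]=O`. I trace the atoms. C3 is the methylene carbon of the ethyl group. C9 carries the hydroxyl group. N8 sits between C9 and N5. N5 is the nitroso nitrogen. Now the bonds. C9-C3 breaks. N8-N5 breaks. C3-N5 forms. C9-N8 rises to a double bond. The reacting atoms C3, C9, N8 and N5 close a ring of four. That is all the drawing tells me.

Now the forecast. The forecaster reasoned that this is an alkyl shift through a four-membered array. It thought that such an array offers the migrating carbon poor orbital overlap, so the barrier should lie above what ordinary pericyclic steps cost. The forecaster argued that the hydroxyl lone pair and the growing double bond would ease the departure of C3 from C9. It expected that help to leave the intrinsic cost standing. For the geometry, it expected both breaking bonds to be stretched but still held at the saddle point. It guessed that the carbon-carbon distance would exceed the nitrogen-nitrogen one, since it thought the carbon migration would lag. The forecaster pictured breaking and forming as about equally advanced, and it therefore expected a central transition state.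

I turn to the calculation. Geometry comes before energy. The saddle point shows 2.18 Å for C3-N5 and 2.21 Å for C9-C3 and 1.87 Å for N8-N5 at the transition state. For scale, the calculation gives C9-C3 measuring 1.53 Å at the reactant end of the path and N8-N5 measuring 1.32 Å. The saddle point has a single imaginary frequency of 554i cm-1. What moves in that mode? The calculation says that of the stretching of the three forming and breaking bonds in the imaginary mode, C9-C3 makes up 58%.

How far has each bond gone? I need a convention here: the bond orders are of Wiberg's kind, in the IAO basis and the charges are IAO charges, at B3LYP-D3(BJ)/def2-SVP. The calculation finds that C9-C3 has made 61% of its change in bond order at the transition state, and that N8-N5 has made 61% of its change in bond order. For the new bond, C3-N5 has made 37% of its change in bond order. By this measure breaking runs ahead of forming, whereas the forecaster had pictured the two as about equally advanced. Over the set, the three forming and breaking bonds have made 53% of their change in bond order on average. I also note a bond order of 1.30 for C9-N8. On the course of the path, the path has a single stage.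

One look at the charges. The calculation puts -0.21 e on N8 at the reactant end of the path and then -0.46 e on N8 at the transition state.

Now the energy. I fix the convention: what follows is electronic energy at M06-2X/def2-TZVP on geometries from B3LYP-D3(BJ)/def2-SVP in the gas phase wherever nothing else is named, with each barrier counted from the minimum at the reactant end of the path. The climb comes out as a 79.3 kcal/mol barrier in electronic energy above the minimum at the reactant end of the path at M06-2X/def2-TZVP//B3LYP-D3(BJ)/def2-SVP in the gas phase. Across the whole step the calculation gives a reaction energy of 13.6 kcal/mol in electronic energy between the minima at the two ends of the path at M06-2X/def2-TZVP//B3LYP-D3(BJ)/def2-SVP in the gas phase.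

I go through the guesses one at a time. On the carbon-carbon distance, the blind forecast of 2.15 Å for C9-C3 at the transition state came out 0.06 Å too short, which counts as a hit. On the nitrogen-nitrogen distance, the forecast of 1.95 Å for N8-N5 came out 0.08 Å too long, which counts as a hit. On the place of the saddle point, the blind forecast that the transition state would be central holds: this is a central transition state. On the height, the blind forecast of 55.0 kcal/mol for the barrier in electronic energy above the minimum at the reactant end of the path at M06-2X/def2-TZVP//B3LYP-D3(BJ)/def2-SVP in the gas phase came out 24.3 kcal/mol too low.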